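Let us start with what stands on the board. In `C=C[CH:3](C)[NH2:1]`, the carbon C3 carries a methyl group, a vinyl group, the hydrogen H3 and an amino group, whose nitrogen N1 holds H1. Its partner is `[CH2:8]=[O:9]`, in which C8 carries two hydrogens and a double bond to O9. Now we draw the products, `[CH3:8][OH:9]` and `[H]/[N:1]=[C:3](\C)C=C`. H3 has passed from C3 to C8, and H1 has passed from N1 to O9. So C8-H3 and O9-H1 are the new bonds, while H3-C3 and H1-N1 break. C3-N1 rises to a double bond, and C8-O9 drops to a single bond. At the saddle point, the reacting atoms form a ring of six atoms.

The saddle point and the minima on both sides were optimised at B3LYP-D3(BJ)/def2-SVP in the gas phase. Every other level on our board is a single point on those geometries. Two questions go up. How high is this saddle point, and how far does that number differ from level to level?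

Unless something else is named, an energy here is an electronic energy at B3LYP-D3(BJ)/def2-SVP in the gas phase, and a barrier is counted from the separated molecules. For the level of the optimisation, we write down a barrier of 19.1 kcal/mol in electronic energy above the separated molecules at B3LYP-D3(BJ)/def2-SVP in the gas phase. Next to it goes a -2.3 kcal/mol reaction energy in electronic energy between the separate, relaxed molecules of the two sides at B3LYP-D3(BJ)/def2-SVP in the gas phase.

We stay with the basis set and turn to B3LYP/def2-SVP. On the same structures, the calculation has a barrier of 23.3 kcal/mol in electronic energy above the separated molecules at B3LYP/def2-SVP//B3LYP-D3(BJ)/def2-SVP in the gas phase. For the two sides of the reaction, we note a -3.0 kcal/mol reaction energy in electronic energy between the separate, relaxed molecules of the two sides at B3LYP/def2-SVP//B3LYP-D3(BJ)/def2-SVP in the gas phase. Going from B3LYP-D3(BJ)/def2-SVP to B3LYP/def2-SVP//B3LYP-D3(BJ)/def2-SVP, in electronic energy in the gas phase, raises the barrier, counted from the separated molecules, by 4.2 kcal/mol.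

The last column on the board carries another functional and another basis set. Here the single points yield a barrier of 29.3 kcal/mol in electronic energy above the separated molecules at ωB97M-V/def2-TZVP//B3LYP-D3(BJ)/def2-SVP in the gas phase. Beside it we enter a -3.0 kcal/mol reaction energy in electronic energy between the separate, relaxed molecules of the two sides at ωB97M-V/def2-TZVP//B3LYP-D3(BJ)/def2-SVP in the gas phase. Going from B3LYP-D3(BJ)/def2-SVP to ωB97M-V/def2-TZVP//B3LYP-D3(BJ)/def2-SVP, in electronic energy in the gas phase, raises the barrier, counted from the separated molecules, by 10.2 kcal/mol.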